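In `CC(=O)[C:7]#[N+:2][O-:5]` an acetyl group sits on C7, and C7 is joined through N2 to O5, which carries the negative formal charge. In `C[C:8](C)=[CH:1]C(=O)C(F)(F)F` two methyl groups sit on C8, and a trifluoroacetyl group sits on C1, the other end of the double bond. The step as drawn is `CC(=O)[C:7]#[N+:2][O-:5].C[C:8](C)=[CH:1]C(=O)C(F)(F)F>>CC(=O)[C:7]1=[N:2][O:5][C@H:1](C(=O)C(F)(F)F)[C:8]1(C)C`.

The step drawn here, read from left to right, is a 1,3-dipolar cycloaddition of a nitrile oxide to an alkene.

Which bonds must change? C7-C8 forms and O5-C1 forms, two new bonds in all. C8-C1 drops to a single bond, and C7-N2 drops from a triple to a double bond. The product carries a ring of five atoms, made up of C7, N2, O5, C1 and C8.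

What should the barrier be? From the structures one would expect the new bond at C8 to form at a fully substituted carbon, and that should be demanding. The forecaster reasoned that the two methyl groups on C8 would push the barrier up. It reasoned that both partners were electron-poor and that the frontier-orbital match would be weak. The forecaster concluded that the addition should be slower than one to a simple alkene.

And the energy of the whole step? The forecaster expected the step to release energy because two pi bonds would become two sigma bonds. It reasoned that the product would gain from its conjugated carbon-nitrogen double bond. The forecaster thought that the lost conjugation between the double bond and the trifluoroacetyl group would give back part of that gain.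

How high is the climb, then? The level is ωB97M-V/def2-TZVP//B3LYP-D3(BJ)/def2-SVP in the gas phase, the energies are given in electronic energy and a barrier is counted from the separated molecules, unless something else is named. For the two partners the calculation arrives at a barrier that comes to 13.2 kcal/mol above the separated molecules, in electronic energy at ωB97M-V/def2-TZVP//B3LYP-D3(BJ)/def2-SVP in the gas phase. The blind forecast of 16.0 kcal/mol for the barrier in electronic energy above the separated molecules at ωB97M-V/def2-TZVP//B3LYP-D3(BJ)/def2-SVP in the gas phase turned out 2.8 kcal/mol too high.

Where does the count begin? The two partners also form a complex, and that minimum is a second starting point. Starting there, the calculation has a barrier that comes to 18.4 kcal/mol above the complex of the two partners, in electronic energy at ωB97M-V/def2-TZVP//B3LYP-D3(BJ)/def2-SVP in the gas phase. Counted from the complex of the two partners the barrier in electronic energy at B3LYP-D3(BJ)/def2-SVP in the gas phase is 8.5 kcal/mol higher than counted from the separated molecules. One caution: in a basis of this size each partner borrows the other's basis functions once the two are close, which lowers the complex and the transition state by a few kcal/mol against the separated molecules (basis-set superposition).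

What happens when the method changes and the structures stay? Level after level on the same structures (the saddle point and the minima on both sides, from B3LYP-D3(BJ)/def2-SVP), the barrier in electronic energy above the separated molecules in the gas phase reads 6.8 kcal/mol at B3LYP-D3(BJ)/def2-SVP, 5.2 kcal/mol at B3LYP-D3(BJ)/6-31G(d), 10.7 kcal/mol at M06-2X/6-31G(d), 16.1 kcal/mol at M06-2X/def2-TZVP and 13.2 kcal/mol at ωB97M-V/def2-TZVP. Set against the level of the geometries, from B3LYP-D3(BJ)/def2-SVP to B3LYP-D3(BJ)/6-31G(d)//B3LYP-D3(BJ)/def2-SVP the barrier, counted from the separated molecules, falls by 1.6 kcal/mol; both barriers are in electronic energy in the gas phase. On the same reference, from B3LYP-D3(BJ)/def2-SVP to M06-2X/6-31G(d)//B3LYP-D3(BJ)/def2-SVP the barrier, counted from the separated molecules, rises by 3.9 kcal/mol; both barriers are in electronic energy in the gas phase. A third shift completes the comparison: from B3LYP-D3(BJ)/def2-SVP to M06-2X/def2-TZVP//B3LYP-D3(BJ)/def2-SVP the barrier, counted from the separated molecules, rises by 9.3 kcal/mol; both barriers are in electronic energy in the gas phase.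

Where does the step lead? The step shows a reaction energy that comes to -39.4 kcal/mol between the minima at the two ends of the path, in electronic energy at ωB97M-V/def2-TZVP//B3LYP-D3(BJ)/def2-SVP in the gas phase. The two sides show a reaction energy that comes to -45.7 kcal/mol between the separate, relaxed molecules of the two sides, in electronic energy at ωB97M-V/def2-TZVP//B3LYP-D3(BJ)/def2-SVP in the gas phase. The path has a reaction energy that comes to -28.8 kcal/mol between the minima at the two ends of the path, in electronic energy at B3LYP-D3(BJ)/def2-SVP in the gas phase. The blind forecast of -40.0 kcal/mol for the reaction energy in electronic energy between the separate, relaxed molecules of the two sides at ωB97M-V/def2-TZVP//B3LYP-D3(BJ)/def2-SVP in the gas phase turned out 5.7 kcal/mol too high.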